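The groups on the reacting atoms can be read straight off the drawing: `CC(C)/[CH:9]=[S+:7]/[O-:3].C[C:2](C(=O)C(F)(F)F)=[CH2:1]>>CC(C)[C@@H:9]1[S:7][O:3][C@:2](C)(C(=O)C(F)(F)F)[CH2:1]1`. As drawn, from left to right, this step is a 1,3-dipolar cycloaddition of a sulfine (a thiocarbonyl oxide) to an alkene. This sulfine has two forms, and this step starts from the one with the larger group on carbon across from the oxygen; its barrier and reaction energy count from that form alone. In the sulfine, C9 carries an isopropyl group and one hydrogen and is double-bonded to S7. S7 holds the positive formal charge and is joined to O3, which holds the negative one. In the alkene, C1 is a methylene end, double-bonded to C2. C2 is the substituted end: it carries a methyl group and a trifluoroacetyl group, a ketone carbonyl capped by a trifluoromethyl group. Two bonds form: C9-C1 joins the carbon end of the sulfine to the methylene end of the alkene, and O3-C2 joins the oxygen end of the sulfine to the substituted end. C9-S7 drops to a single bond, and C1-C2 drops to a single bond. At the saddle point the reacting atoms form a ring of five atoms; this saddle point is endo, with trifluoroacetyl as the reference group, and s-trans at the carbonyl group on C2. The product is a ring of C9, S7, O3, C2 and C1 with no formal charges; C9 and C2 are now its two stereocentres, C9 bearing the isopropyl group and one hydrogen, C2 the methyl and trifluoroacetyl groups. The two barriers told here count from the separated molecules; in this class two molecules meet at the saddle point; all at B3LYP-D3(BJ)/def2-SVP in the gas phase, the geometries and harmonic frequencies too. No vibration is ever at rest; what all of them keep at absolute zero is the zero-point energy, and its change enters the barrier. A correction of +1.1 kcal/mol leads from this step's barrier of 2.6 kcal/mol in electronic energy to 3.7 kcal/mol with zero-point energy. Among 491 steps of this class the correction runs from +1.3 kcal/mol to +1.8 kcal/mol in four cases of five, with +1.5 kcal/mol as its median; the step told here lies under that range. On a further step of the class add 1.5 kcal/mol to the electronic barrier and keep a margin of 0.3 kcal/mol: that held in at least four of five counted steps. Checked on this step itself: 4.1 kcal/mol from the rule, 3.7 kcal/mol from the calculation, a distance of 0.4 kcal/mol, outside the margin. The def2-SVP basis is too small for the bonds of oxidised sulfur. This step's electronic barrier is better taken from ωB97M-V/def2-TZVP, which on the same geometries gives 15.6 kcal/mol.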